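`C[CH2:3][OH:4].Cc1ccc([C:2](C(F)(F)F)=[O:1])cc1`

Note to self on this one. In the alcohol, C3 carries a methyl group, O4 with its hydrogen H4, and two hydrogens, one of them named H3. In the other molecule, the carbonyl carbon C2 is double-bonded to O1 and has two further neighbours: a trifluoromethyl group and a benzene ring that bears a methyl group opposite the point of attachment.

Written out, the step is `C[CH2:3][OH:4].Cc1ccc([C:2](C(F)(F)F)=[O:1])cc1>>C[CH:3]=[O:4].Cc1ccc([C@H:2](C(F)(F)F)[OH:1])cc1`.

The step drawn here, read from left to right, is an uncatalysed transfer of two hydrogens from an alcohol to a carbonyl group.

Reading the drawing, H3 goes from C3 to C2, and H4 goes from O4 to O1. H3-C2 and H4-O1 form; H3-C3 and O4-H4 break. C2-O1 drops to a single bond, and C3-O4 rises to a double bond.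

So how high is the saddle point between these two ends? From which starting point is that height counted? How far does the number move when the same geometries go to other levels, or when a continuum surrounds the molecules? And where does the step end up in energy?

A convention for these notes: energies are given in electronic energy at ωB97M-V/def2-TZVP//B3LYP-D3(BJ)/def2-SVP in the gas phase and a barrier is counted from the separated molecules, unless something else is named. The climb to the saddle point comes out as a 26.9 kcal/mol barrier at ωB97M-V/def2-TZVP//B3LYP-D3(BJ)/def2-SVP in the gas phase, in electronic energy, above the separated molecules.

Two molecules that meet also have a minimum where they sit as a pair, and that complex is the reactant end of the path. Start the count there, and the same saddle point carries a 32.0 kcal/mol barrier at ωB97M-V/def2-TZVP//B3LYP-D3(BJ)/def2-SVP in the gas phase, in electronic energy, above the complex of the two partners.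

How far apart do the two zeros lie at the level that produced the geometries? Counted from the complex of the two partners the barrier in electronic energy at B3LYP-D3(BJ)/def2-SVP in the gas phase is 8.8 kcal/mol higher than counted from the separated molecules. The depth of the complex is no sharp number here: in a double-zeta basis close partners borrow each other's basis functions, and that lowers both the complex and the transition state by a few kcal/mol against the separated molecules.

Next, the level of theory, with the geometries held as they are. What does each method give for the climb from the separated molecules? Side by side, on the geometries optimised at B3LYP-D3(BJ)/def2-SVP, the saddle point's and those of the minima on both sides, the barrier in electronic energy above the separated molecules in the gas phase comes to 18.1 kcal/mol at B3LYP-D3(BJ)/def2-SVP, 21.7 kcal/mol at B3LYP-D3(BJ)/6-31G(d), 25.8 kcal/mol at M06-2X/6-311+G(d,p), 26.3 kcal/mol at ωB97X-D/def2-TZVP and 26.9 kcal/mol at ωB97M-V/def2-TZVP.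

Now each against the geometry's own level. Taking the shifts one at a time, with B3LYP-D3(BJ)/def2-SVP as the reference, B3LYP-D3(BJ)/6-31G(d)//B3LYP-D3(BJ)/def2-SVP gives a barrier, counted from the separated molecules, that is 3.6 kcal/mol higher, in electronic energy in the gas phase. Next, with B3LYP-D3(BJ)/def2-SVP as the reference, M06-2X/6-311+G(d,p)//B3LYP-D3(BJ)/def2-SVP gives a barrier, counted from the separated molecules, that is 7.7 kcal/mol higher, in electronic energy in the gas phase. And with B3LYP-D3(BJ)/def2-SVP as the reference, ωB97X-D/def2-TZVP//B3LYP-D3(BJ)/def2-SVP gives a barrier, counted from the separated molecules, that is 8.2 kcal/mol higher, in electronic energy in the gas phase.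

Last, the continuum models, two for each of two solvents. For the first solvent, the barrier, counted from the separated molecules, rises by 2.2 kcal/mol on the way from the gas phase into a conductor-like polarizable continuum model of acetonitrile, at B3LYP-D3(BJ)/def2-SVP, in electronic energy, and the barrier, counted from the separated molecules, rises by 1.5 kcal/mol on the way from the gas phase into the SMD (solvation model based on density) continuum model of acetonitrile, at B3LYP-D3(BJ)/def2-SVP, in electronic energy. For the second solvent, the barrier, counted from the separated molecules, rises by 1.3 kcal/mol on the way from the gas phase into a conductor-like polarizable continuum model of toluene, at B3LYP-D3(BJ)/def2-SVP, in electronic energy, and the barrier, counted from the separated molecules, rises by 1.3 kcal/mol on the way from the gas phase into the SMD (solvation model based on density) continuum model of toluene, at B3LYP-D3(BJ)/def2-SVP, in electronic energy.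

Where does the step lead?

The path has a -7.4 kcal/mol reaction energy at ωB97M-V/def2-TZVP//B3LYP-D3(BJ)/def2-SVP in the gas phase, in electronic energy, between the minima at the two ends of the path.

The step shows a -5.3 kcal/mol reaction energy at B3LYP-D3(BJ)/def2-SVP in the gas phase, in electronic energy, between the minima at the two ends of the path.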